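The question: for the step `CN(C)C(=O)[C:1]#[N+:3][N-:6]C.c1csc([CH:4]=[O:5])c1>>CN(C)C(=O)[C:1]1=[N:3][N:6](C)[C@H:4](c2cccs2)[O:5]1`, how high is the barrier, and how far does that number differ from one level of theory to the next on a single set of structures?

Two bonds have to be made, C1-O5 and N6-C4. No bond breaks outright: O5-C4 drops to a single bond, and C1-N3 is drawn triple on the left and double on the right. C1 bears the dimethylamide group, N6 a methyl group, and C4 the thiophene ring and one hydrogen. The step drawn here, read from left to right, is a 1,3-dipolar cycloaddition of a nitrile imine to a carbonyl group. At the saddle point the reacting atoms form a ring of five atoms.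

The saddle point and the minima on both sides were optimised at B3LYP-D3(BJ)/def2-SVP, and every other level is a single point on those structures. How high is the barrier at each level, and what reaction energy goes with it? The level is B3LYP-D3(BJ)/def2-SVP in the gas phase, the energies are given in electronic energy and a barrier is counted from the separated molecules, unless something else is named.

The level of the geometry itself yields a barrier that comes to 4.6 kcal/mol above the separated molecules, in electronic energy at B3LYP-D3(BJ)/def2-SVP in the gas phase. The second level differs in its basis set alone and has a barrier that comes to 5.0 kcal/mol above the separated molecules, in electronic energy at B3LYP-D3(BJ)/6-31G(d)//B3LYP-D3(BJ)/def2-SVP in the gas phase. A third level, with another functional and another basis set, brings a barrier that comes to 8.0 kcal/mol above the separated molecules, in electronic energy at PBE0-D3(BJ)/def2-TZVP//B3LYP-D3(BJ)/def2-SVP in the gas phase. The fourth keeps that basis set and has a barrier that comes to 11.2 kcal/mol above the separated molecules, in electronic energy at M06-2X/def2-TZVP//B3LYP-D3(BJ)/def2-SVP in the gas phase. The fifth keeps it as well and comes to a barrier that comes to 8.7 kcal/mol above the separated molecules, in electronic energy at ωB97M-V/def2-TZVP//B3LYP-D3(BJ)/def2-SVP in the gas phase. The sixth shares the basis set of the geometry and has a barrier that comes to 6.6 kcal/mol above the separated molecules, in electronic energy at ωB97X-D/def2-SVP//B3LYP-D3(BJ)/def2-SVP in the gas phase.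

Now the two ends of the path, taken in the same order of levels. The level of the geometry has a reaction energy of -43.3 kcal/mol between the separate, relaxed molecules of the two sides, in electronic energy at B3LYP-D3(BJ)/def2-SVP in the gas phase. The second level has a reaction energy of -43.4 kcal/mol between the separate, relaxed molecules of the two sides, in electronic energy at B3LYP-D3(BJ)/6-31G(d)//B3LYP-D3(BJ)/def2-SVP in the gas phase. The third brings a reaction energy of -45.9 kcal/mol between the separate, relaxed molecules of the two sides, in electronic energy at PBE0-D3(BJ)/def2-TZVP//B3LYP-D3(BJ)/def2-SVP in the gas phase. The fourth brings a reaction energy of -47.5 kcal/mol between the separate, relaxed molecules of the two sides, in electronic energy at M06-2X/def2-TZVP//B3LYP-D3(BJ)/def2-SVP in the gas phase. The fifth comes to a reaction energy of -49.9 kcal/mol between the separate, relaxed molecules of the two sides, in electronic energy at ωB97M-V/def2-TZVP//B3LYP-D3(BJ)/def2-SVP in the gas phase. The sixth comes to a reaction energy of -51.8 kcal/mol between the separate, relaxed molecules of the two sides, in electronic energy at ωB97X-D/def2-SVP//B3LYP-D3(BJ)/def2-SVP in the gas phase.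

What remains is the size of each shift in the barrier, with the level of the geometry as the reference. For the second level, set against B3LYP-D3(BJ)/def2-SVP, B3LYP-D3(BJ)/6-31G(d)//B3LYP-D3(BJ)/def2-SVP moves the barrier, counted from the separated molecules, by 0.4 kcal/mol: the two values count as about the same; both barriers are in electronic energy in the gas phase. For the third, set against B3LYP-D3(BJ)/def2-SVP, PBE0-D3(BJ)/def2-TZVP//B3LYP-D3(BJ)/def2-SVP raises the barrier, counted from the separated molecules, by 3.4 kcal/mol; both barriers are in electronic energy in the gas phase. For the fourth, set against B3LYP-D3(BJ)/def2-SVP, M06-2X/def2-TZVP//B3LYP-D3(BJ)/def2-SVP raises the barrier, counted from the separated molecules, by 6.6 kcal/mol; both barriers are in electronic energy in the gas phase. For the fifth, set against B3LYP-D3(BJ)/def2-SVP, ωB97M-V/def2-TZVP//B3LYP-D3(BJ)/def2-SVP raises the barrier, counted from the separated molecules, by 4.1 kcal/mol; both barriers are in electronic energy in the gas phase. For the sixth, set against B3LYP-D3(BJ)/def2-SVP, ωB97X-D/def2-SVP//B3LYP-D3(BJ)/def2-SVP raises the barrier, counted from the separated molecules, by 2.0 kcal/mol; both barriers are in electronic energy in the gas phase.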